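Notes on the azide step, kept for my own later use. Start at the reactant end of the path, with the drawn structures: `C=CC[N:6]=[N+:5]=[N-:1].N#Cc1cccc([C:4]#[CH:8])c1>>C=CC[n:6]1[n:5][n:1][c:4](-c2cccc(C#N)c2)[cH:8]1`.

Read the left side atom by atom. N6 carries the three-carbon chain with its terminal double bond. N5 stands in the middle of the nitrogen chain and has the formal plus charge. N1 is the outer nitrogen and has the formal minus charge. In the other partner, C8 is the terminal alkyne carbon with its hydrogen, and C4 is the inner alkyne carbon, joined to a benzene ring. That ring also holds the cyano group, and the two ring carbons bearing these groups have one ring carbon between them.

On the right side, N6, N5, N1, C4 and C8 make up a five-membered ring, and C8 still has its hydrogen. So two bonds form: N6-C8 and N1-C4. N6-N5 and N5-N1 are drawn double on the left, C8-C4 is drawn triple, and all three end up inside the new ring. The chain's double bond and the cyano group are drawn alike on both sides.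

As drawn, from left to right, this step is a 1,3-dipolar cycloaddition of an azide to an alkyne.

For the rest of these notes, unless something else is named, barriers are counted from the complex of the two partners and given in electronic energy, in the gas phase, at B3LYP-D3(BJ)/def2-SVP. Also, the bond orders are of Wiberg's kind, in the IAO basis.

Two pairs of atoms to follow along the path: N6 with C8, and N1 with C4. At 1% of the stretch of the path in which the bonds change, the electronic energy at B3LYP-D3(BJ)/def2-SVP in the gas phase is 13.2 kcal/mol above the complex of the two partners, with N6-C8 at 2.43 Å (bond order 0.08), N1-C4 at 2.61 Å (0.06).

What is the height of the barrier? The calculation comes to a barrier of 19.1 kcal/mol at B3LYP-D3(BJ)/def2-SVP in the gas phase, in electronic energy, above the complex of the two partners. The second level comes to a barrier of 23.0 kcal/mol at ωB97M-V/def2-TZVP//B3LYP-D3(BJ)/def2-SVP in the gas phase, in electronic energy, above the complex of the two partners.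

Where does the transition state lie? Early or late is judged here by the bond orders: on average the two forming bonds have come 21% of their way at the transition state (early under 40%, late over 60%), which makes it early; the place on the way, in per cent of the stretch, is a second measure.

Back to N6 with C8 and N1 with C4, further along the stretch. At 30% of the stretch of the path in which the bonds change, the electronic energy at B3LYP-D3(BJ)/def2-SVP in the gas phase is 19.1 kcal/mol above the complex of the two partners, with N6-C8 at 2.13 Å (bond order 0.30), N1-C4 at 2.27 Å (0.26).

The path goes on beyond the point at 30% of that stretch: the energy there is still 90.4 kcal/mol above the minimum at the product end of the path. The calculation gives a reaction energy of -71.3 kcal/mol at B3LYP-D3(BJ)/def2-SVP in the gas phase, in electronic energy, between the minima at the two ends of the path.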